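The forecaster's first thought on seeing the structures was to ask which ends of the two molecules would meet. The reaction as drawn is `CC(=O)[C:1]#[N+:7][O-:4].CCC[C:2]#[C:3]C>>CCC[c:2]1[c:1](C(C)=O)[n:7][o:4][c:3]1C`. As drawn, from left to right, this step is a 1,3-dipolar cycloaddition of a nitrile oxide to an alkyne. Partner A is `CC(=O)[C:1]#[N+:7][O-:4]`, which bears C1, O4 and N7, and partner B is `C[C:3]#[C:2]CCC`, which bears C2 and C3.

In partner A, C1 carries the acetyl group and is bonded to N7, which in turn carries O4. N7 bears a formal positive charge and O4 a formal negative one. In partner B, C2 carries the propyl chain and C3 carries the methyl group. Two bonds form, C1-C2 and O4-C3, and no drawn bond breaks. Every atom on the left is found again on the right. The five-membered ring of the product runs through C1, N7, O4, C3 and C2.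

The forecaster reasoned that the acetyl group should pull electrons away from C1. It reasoned that the propyl and methyl groups should push electrons into the triple bond of partner B. The forecaster pictured the filled orbital of the alkyne feeding an empty orbital centred on C1. It thought that oxygen should be the more reluctant end to bond. The forecaster concluded that C1-C2 should run ahead of O4-C3 at the transition state. It expected a definite length for each of the two bonds, with O4-C3 the longer of the pair. The forecaster judged that closing the new ring should release a great deal of energy. It inferred that the transition state should come early, with both new bonds still long. The forecaster reasoned that counting from the separated molecules should add an entropy cost on top of the electronic barrier, and that this should fix its figure for the barrier in free energy.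

Now the calculation, one item at a time, starting with the geometry. The optimised structure has C1-C2 measuring 2.27 Å at the transition state. The forecast of 2.15 Å for C1-C2 is 0.12 Å shorter than the calculated value and counts as a hit. At the oxygen end of the forming ring, the calculation has O4-C3 measuring 2.46 Å. The forecast of 2.45 Å for O4-C3 is 0.01 Å shorter than the calculated value and counts as a hit. For scale, the finished ring carries C1-C2 measuring 1.44 Å at the product end of the path and O4-C3 measuring 1.35 Å.

Lengths are one gauge of how far the atoms have come, and bond orders are another. Bond orders are Wiberg bond orders in the IAO basis and charges are IAO charges, at B3LYP-D3(BJ)/def2-SVP. The new bonds show a C1-C2 bond order of 0.25 at the transition state and an O4-C3 bond order of 0.15. Among the bonds already in place, the calculation has an N7-O4 bond order of 1.47, a C1-N7 bond order of 2.05 and a C2-C3 bond order of 2.55. C1-C2 has made 20% of its change in bond order, and O4-C3 has made 13% of its change in bond order. The two forming bonds have made 17% of their change in bond order on average. The blind forecast that the transition state would be early holds: the transition state is early. The path has a single stage.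

That leaves the energies. Energies are given in free energy (low modes after Grimme, 1 atm) at ωB97M-V/def2-TZVP//B3LYP-D3(BJ)/def2-SVP in the gas phase, unless something else is named, and a barrier is counted from the separated molecules. The price of reaching the saddle point can be split between the partners and the contact they make. The 16.8 kcal/mol of electronic energy to distort partner A, the 7.1 kcal/mol of electronic energy to distort partner B and the electronic interaction energy of -15.1 kcal/mol between them add up to the barrier of 8.8 kcal/mol in electronic energy above the separated molecules at B3LYP-D3(BJ)/def2-SVP in the gas phase.

What does a surrounding solvent do to that climb? Going from the gas phase to a conductor-like polarizable continuum model of toluene at B3LYP-D3(BJ)/def2-SVP, in electronic energy, raises the barrier, counted from the separated molecules, by 1.3 kcal/mol. Going from the gas phase to a conductor-like polarizable continuum model of acetonitrile at B3LYP-D3(BJ)/def2-SVP, in electronic energy, raises the barrier, counted from the separated molecules, by 2.5 kcal/mol.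

Across the whole step, the calculation has a -68.9 kcal/mol reaction energy in free energy (low modes after Grimme, 1 atm) between the separate, relaxed molecules of the two sides at ωB97M-V/def2-TZVP//B3LYP-D3(BJ)/def2-SVP in the gas phase.

The last question is how high the climb is in free energy. Keeping the structures of the saddle point and of the minima on both sides as B3LYP-D3(BJ)/def2-SVP gave them, the barrier in free energy (low modes after Grimme, 1 atm) above the separated molecules in the gas phase is 23.0 kcal/mol at B3LYP-D3(BJ)/def2-SVP, 28.4 kcal/mol at M06-2X/6-311+G(d,p), 26.5 kcal/mol at M06-2X/6-31G(d), 24.0 kcal/mol at PBE0-D3(BJ)/def2-SVP and 27.8 kcal/mol at ωB97M-V/def2-TZVP. The blind forecast of 27.0 kcal/mol for the barrier in free energy (low modes after Grimme, 1 atm) above the separated molecules at ωB97M-V/def2-TZVP//B3LYP-D3(BJ)/def2-SVP in the gas phase lies 0.8 kcal/mol under the calculated value and counts as a hit.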